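The step as drawn, `[H]/N=[C:6](/N)[O:7]C[CH:1]=[O:5]>>[H]/N=[C:6](/N)[O:5][CH:1]1C[O:7]1`, has an aldehyde group at one end of the reactant and a carbon bearing two nitrogens at the other. Sorted by what happens to the bonds, this step stands with steps that start from one molecule, from two public data sets, recomputed at one level, in which likewise two carbon-oxygen bonds form, a carbon-oxygen bond breaks and a carbon-oxygen double bond becomes a single bond. Membership goes by the changing bonds and by which of them share an atom, not by what else the molecule bears; the largest member has 10 non-hydrogen atoms. In the reactant, C1 is the aldehyde carbon: it bears one hydrogen, a double bond to O5 and a methylene group. That methylene group links C1 to O7, and O7 is joined to C6, so a chain of two bonds separates O7 from C1. C6 carries an imine nitrogen with its hydrogen, an amino group and O7. O5 has one bonding partner, C1, while O7 has two, C6 and the methylene carbon. In the step, the C6-O7 bond breaks and the C1-O7 bond forms. The C6-O5 bond forms as well, and the C1-O5 bond drops to a single bond. At the saddle point the reacting atoms C1, O5, C6 and O7 form a ring of four atoms. The product holds a new three-membered ring, an epoxide made up of C1, the methylene carbon and O7. C1 now bears O5 outside that ring, and O5 bridges C1 and C6. The two barriers told here count from the minimum at the reactant end of the path; in this class one molecule passes through the saddle point; all at B3LYP-D3(BJ)/def2-SVP in the gas phase, the geometries and harmonic frequencies too. To the electronic barrier is added the change in zero-point energy, the energy that a molecule's vibrations keep even at absolute zero. This step's barrier: 67.1 kcal/mol in electronic energy, 64.7 kcal/mol with zero-point energy; the correction is -2.4 kcal/mol. In the 65 steps counted for this class the median correction is -1.8 kcal/mol, four in five from -3.2 kcal/mol to -1.1 kcal/mol; this step's correction lies inside that range. Taking 1.8 kcal/mol off the electronic barrier of each of these steps gave the one with zero-point energy to within 1.4 kcal/mol in at least four cases in five: the margin to keep. What the median correction gives here, 65.3 kcal/mol, misses the computed 64.7 kcal/mol by 0.6 kcal/mol: inside the margin.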